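`O=c1o[cH:8][cH:4][cH:5][cH:1]1.O=[N+]([O-])/[CH:7]=[CH:9]/C1CC1>>O=C1O[C@@H:8]2[CH:4]=[CH:5][C@H:1]1[C@@H:7]([N+](=O)[O-])[C@@H:9]2C1CC1`

`O=c1o[cH:8][cH:4][cH:5][cH:1]1.CC(C)/[CH:9]=[CH:7]/[N+](=O)[O-]>>CC(C)[C@@H:9]1[C@@H:8]2OC(=O)[C@@H:1]([CH:5]=[CH:4]2)[C@H:7]1[N+](=O)[O-]`

One class holds both reactions shown: taken from left to right as drawn, either one is a Diels-Alder reaction of a 2-pyrone with an alkene.

The cyclopropyl member and the isopropyl member start from the same pyrone, and in both the alkene carries a nitro group on C7. The left-hand side of each reaction holds two molecules: the pyrone, whose ring runs from the carbonyl carbon through C1, C5, C4 and C8 to the ring oxygen, and the alkene, with C7 and C9 joined by a double bond. The right-hand side holds one bicyclic molecule.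

The new bonds, the same in both members, are C1-C7 and C8-C9. C1, C5, C4, C8, C9 and C7 make up a six-membered carbocycle, and the carbonyl carbon and ring oxygen form a bridge between C1 and C8. C7-C9 drops to a single bond, as do C1-C5 and C4-C8, which are drawn double in the pyrone. C5-C4 rises to a double bond. Three double bonds are gone from the drawing, and no pair of bonded atoms comes apart.

The one change from member to member is the group on C9: cyclopropyl in one, isopropyl in the other. Each is joined through a carbon bearing one hydrogen. Its other two carbons lie further off, closed into a three-membered ring in the cyclopropyl group and present as two methyl ends in the isopropyl group. On the left-hand side the group stands on the alkene carbon C9, bonded to C7, which bears the nitro group. On the right-hand side it stands on that same atom, now a ring carbon bonded to both C7 and C8.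

For both members the reaction energy is taken between the separate, relaxed molecules of the two sides, right-hand side less left-hand side; structures are not part of the comparison: reactants and products are the gas-phase ones in both media; reaction energies are ranked with their signs, the more negative being the lower, and not ranked at 1.0 kcal/mol or less apart; only the medium changes; the reaction energies stay electronic and at B3LYP-D3(BJ)/def2-SVP.

The cyclopropyl member's reaction energy in the gas phase amounts to -24.1 kcal/mol, the isopropyl member's to -24.8 kcal/mol, 0.7 kcal/mol from each other: no lower member is named.

In a conductor-like polarizable continuum model of acetonitrile the cyclopropyl member shows a reaction energy of -20.6 kcal/mol, the isopropyl member one of -22.5 kcal/mol: a difference of 1.9 kcal/mol, and the isopropyl member lies lower.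

The difference, the isopropyl member's reaction energy less the cyclopropyl member's, is what a formal exchange would cost or give: the isopropyl member's reaction forwards together with the cyclopropyl member's backwards.

The step from the gas phase to the conductor-like model of acetonitrile changes the reaction energy of the cyclopropyl member by +3.5 kcal/mol and that of the isopropyl member by +2.3 kcal/mol; the difference reads -0.7 kcal/mol in the gas phase and -1.9 kcal/mol in the conductor-like model of acetonitrile and so changes by 1.2 kcal/mol.

Within the class (168 counted pairs from 123 reactions), a pair's difference changes by a median of 0.4 kcal/mol, against 0.9 kcal/mol for a reaction energy alone, both as sizes; in eight pairs out of ten the change is 0.8 kcal/mol or less; of 118 pairs with a lower member in the gas phase, that member is still the lower in the conductor-like model of acetonitrile in 110, the other one in none, and the call is too close in 8; this pair is one of the pairs counted for the class.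

Given a further pair from this class, estimate the difference in the conductor-like model of acetonitrile by the one in the gas phase; eight times out of ten the two lie within 0.8 kcal/mol; the ranking is kept in 110 of 118 ranked pairs; for a single reaction energy the median shift is 0.9 kcal/mol: at least twice a difference's 0.4 kcal/mol; whether the continuum model is right in itself, these counts do not say.

This pair's own difference changes by 1.2 kcal/mol between the two settings, outside the rule's 0.8 kcal/mol; and a ranking is possible in the conductor-like model of acetonitrile (the isopropyl member lower) but not in the gas phase.

How often such an estimate holds was counted on some computed cases of the class; for further cases it may hold less often.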